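On seeing `CO[CH:4]=[CH2:9].C[CH:1](C)[C:6](=O)O>>CO[CH:4]([CH2:9][C:6](=O)O)[CH:1](C)C`, the forecaster thought of a four-center exchange. To fix the names, partner A is `C[CH:1](C)[C:6](=O)O`, which bears C1 and C6, and partner B is `[CH2:9]=[CH:4]OC`, which bears C4 and C9. Now read the drawing with me: C1-C6 breaks, C1-C4 and C6-C9 form, and C4-C9 drops to a single bond. No hydrogen moves.

How high should such a step be? The forecaster reasoned that a concerted path would handle this exchange of a sigma bond with a pi bond very badly. The forecaster mistakenly judged that the polarities would be mismatched too, though the nucleophilic C9 in fact meets the electrophilic carboxyl carbon, C6. C9 would want to attack and C4 would want to accept electrons. That would ask C1 to act as a nucleophile and C6 as an electrophile, which on that mistaken view should be a very unfavorable sense of polarization, though a carboxyl carbon is normally electrophilic. The forecaster concluded that neither a diradical nor a zwitterionic description would lower the cost. The transition state should pay for stretching a strong carbon-carbon bond nearly to breaking and for building two new bonds. So the forecaster expected a barrier above a simple bond-dissociation estimate.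

And the shape? The forecaster reasoned that such a four-center arrangement would be roughly symmetric. C1-C6 should be stretched well past a normal bond. C6-C9 should be similar to it and slightly shorter, because C9 would engage C6 most readily. With each of these bonds partly made or partly gone, the transition state should sit near the middle of the path.

Now you can turn to the calculation. The level is B3LYP-D3(BJ)/def2-SVP in the gas phase and the energies are given in electronic energy, unless something else is named; a barrier is counted from the complex of the two partners.

How high is the climb? One figure is a barrier of 82.2 kcal/mol in electronic energy above the complex of the two partners at M06-2X/def2-TZVP//B3LYP-D3(BJ)/def2-SVP in the gas phase. A second is a barrier of 81.8 kcal/mol in electronic energy above the complex of the two partners at ωB97M-V/def2-TZVP//B3LYP-D3(BJ)/def2-SVP in the gas phase. A third is a barrier of 78.9 kcal/mol in electronic energy above the complex of the two partners at B3LYP-D3(BJ)/def2-SVP in the gas phase. The blind forecast of 72.0 kcal/mol for the barrier in electronic energy above the complex of the two partners at B3LYP-D3(BJ)/def2-SVP in the gas phase came out 6.9 kcal/mol too low.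

What does each partner pay? The electronic distortion energy of partner A at B3LYP-D3(BJ)/def2-SVP in the gas phase, 72.8 kcal/mol, is larger than that of partner B, 19.2 kcal/mol. Against that stands an electronic interaction energy of -19.1 kcal/mol between the two distorted partners at the transition state at B3LYP-D3(BJ)/def2-SVP in the gas phase. The balance of the whole step is a reaction energy in electronic energy between the minima at the two ends of the path at B3LYP-D3(BJ)/def2-SVP in the gas phase that comes to -15.3 kcal/mol.

Next, the bonds themselves. Take the breaking bond: you have C1-C6 at 1.52 Å at the reactant end of the path and then C1-C6 at 1.97 Å at the transition state. The forecast of 2.15 Å for C1-C6 came out 0.18 Å too long. For the new bond at C9, look at C6-C9 at 1.51 Å at the product end of the path and C6-C9 at 1.56 Å at the transition state. The forecast of 2.10 Å for C6-C9 came out 0.54 Å too long. The remaining new bond shows C1-C4 at 2.44 Å.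

How far has each bond come? By bond order is meant the Wiberg bond order in the IAO basis, by charge the IAO charge. The optimised structure has a C6-C9 bond order of 0.85 at the transition state, a C1-C6 bond order of 0.54 and a C1-C4 bond order of 0.18. C6-C9 stands at 87% of its change in bond order. Meanwhile, C1-C6 stands at 43% of its change in bond order. C1-C4 stands at 18% of its change in bond order. The transition state is thus less symmetric than the forecaster guessed, with C6-C9 far ahead of C1-C4. The three forming and breaking bonds have made 50% of their change in bond order on average. The blind forecast that the transition state would be central holds: the transition state is central.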